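Can you take me through this reaction bond by bond, starting from the structures: `COC(=O)[N:2]=[N+:1]=[N-:8].C[C:3]([N+](=O)[O-])=[CH2:6]>>COC(=O)[N:2]1[N:1]=[N:8][CH2:6][C@@:3]1(C)[N+](=O)[O-]`?

Gladly, and we start with the bonds that have to be made. N2-C3 is one new bond and N8-C6 is the other. Find the atoms in the drawing. N2 is the azide nitrogen that carries the ester group, N1 is the central nitrogen of the azide, and N8 is its terminal nitrogen. On the other partner, C3 is the alkene carbon that bears the methyl group and the nitro group, and C6 is its methylene end. No bond has to break outright. C3-C6 drops to a single bond, and N2-N1 drops to a single bond.

Now read the right-hand side. The product holds a five-membered ring. Going round it, the atoms are N2, N1, N8, C6 and C3. N2 now has three single bonds: to the ester carbon, to N1 and to C3. The azide is drawn with a positive charge on N1 and a negative charge on N8, and in the product these two formal charges are gone, while the nitro group keeps its own pair. The step drawn here, read from left to right, is a 1,3-dipolar cycloaddition of an azide to an alkene.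

What the drawing leaves open is the place and the energy of the saddle point. For all that comes now, energies are given in electronic energy at B3LYP-D3(BJ)/def2-SVP in the gas phase and a barrier is counted from the complex of the two partners, unless something else is named. For the bonds, the charges are IAO charges and the bond orders are of Wiberg's kind, in the IAO basis. Along the path the bonds change in one stage.

Let us walk from the reactant end toward the product end. Look at N2 and C3, and at N8 and C6, the two pairs of atoms that must end up bonded. The point at 4% of the stretch of the path in which the bonds change has an electronic energy at B3LYP-D3(BJ)/def2-SVP in the gas phase of 11.6 kcal/mol above the complex of the two partners, with 2.49 Å for N2-C3 (bond order 0.06), 2.54 Å for N8-C6 (0.06).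

Where does the transition state lie? The transition state comes at 44% of the stretch of the path in which the bonds change. How far have the bond changes come there? Judged by how far the bond changes have come at the transition state, 36% on average (under 40% early, over 60% late), the transition state is early; the per cent of the stretch says where it lies on the way, which is another measure. How high is the climb to that saddle point? The calculation arrives at a barrier that comes to 21.6 kcal/mol in electronic energy above the complex of the two partners at B3LYP-D3(BJ)/def2-SVP in the gas phase. Beside it stands a barrier that comes to 26.0 kcal/mol in electronic energy above the complex of the two partners at ωB97M-V/def2-TZVP//B3LYP-D3(BJ)/def2-SVP in the gas phase.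

Now read N2-C3 and N8-C6 at the saddle point. The point at 44% of the stretch of the path in which the bonds change has an electronic energy at B3LYP-D3(BJ)/def2-SVP in the gas phase of 21.6 kcal/mol above the complex of the two partners, with 2.14 Å for N2-C3 (bond order 0.31), 2.06 Å for N8-C6 (0.41). The point at 44% of that stretch is not the path's end: its energy stands 40.4 kcal/mol above the minimum at the product end of the path. For the whole step, the calculation has a reaction energy that comes to -18.8 kcal/mol in electronic energy between the minima at the two ends of the path at B3LYP-D3(BJ)/def2-SVP in the gas phase.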